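The methylthio group of `[CH2:5]=[C:1](C)SC` sits directly on C1, one of the two alkene carbons, and C1 also bears a methyl group. C5, the other alkene carbon, is an unsubstituted methylene end. The partner `[S-:9][N+:2]#[C:6]c1ccccc1` is a nitrile sulfide with a phenyl group on C6 and a terminal sulfur, S9, bonded to N2. The reaction as drawn is `c1ccc([C:6]#[N+:2][S-:9])cc1.CS[C:1](C)=[CH2:5]>>CS[C@:1]1(C)[C:6](c2ccccc2)=[N:2][S:9][CH2:5]1`. Two bonds form, C6-C1 and S9-C5, and a ring closes. The varied group therefore stands on an atom that gains a bond. The other member of the pair has `[CH2:5]=[C:1](C)OC` as its alkene, with a methoxy group in that place on C1. Every other atom stays as drawn. The atom attached to C1 is sulfur in one member and oxygen in the other.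

From the structures the forecaster reasoned that the occupied π orbital of the alkene would interact with the empty orbital of the dipole. The forecaster argued that oxygen would overlap better with the alkene π system but that its lone pair would lie much lower in energy. Sulfur was expected to overlap less well and to offer a high-lying and polarizable lone pair. The alkene with the methylthio group should then have the higher occupied orbital and should be the more reactive partner toward the sulfur end of the dipole. The forecaster concluded that the methylthio member would have the lower barrier and guessed a size for the gap.

Unless something else is named, an energy here is an electronic energy at ωB97M-V/def2-TZVP on geometries from B3LYP-D3(BJ)/def2-SVP in the gas phase and a barrier is counted from the separated molecules. On the two barriers, the blind forecast that the methylthio member would have the lower barrier holds: the barrier in electronic energy above the separated molecules at ωB97M-V/def2-TZVP//B3LYP-D3(BJ)/def2-SVP in the gas phase for the methylthio member, 14.3 kcal/mol, is lower than that for the methoxy member, 16.6 kcal/mol. For the size of the difference, the blind forecast of 1.5 kcal/mol for the gap by which the methylthio member would lie below the other, both barriers taken in electronic energy above the separated molecules at ωB97M-V/def2-TZVP//B3LYP-D3(BJ)/def2-SVP in the gas phase, came out 0.8 kcal/mol too small, which counts as a hit. In the calculation, the barrier in electronic energy above the separated molecules at ωB97M-V/def2-TZVP//B3LYP-D3(BJ)/def2-SVP in the gas phase of the methylthio member lies 2.3 kcal/mol below that of the methoxy member.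

The transition states of the two members come next. Bond orders are Wiberg bond orders in the IAO basis and charges are IAO charges, at B3LYP-D3(BJ)/def2-SVP. The bond to look at now is C6-C1, at the carbon that bears the varied group. C6-C1 at the transition state of the methylthio member, 2.28 Å, is longer than that bond at the transition state of the methoxy member, 2.24 Å. The other new bond is S9-C5, at the methylene end. For this bond and the end atoms of the dipole, the two members are about the same in the S9-C5 distance, the charge on C6 and the charge on S9, all at the transition state. Within the methylthio member, S9-C5 and C6-C1 are about equally far along at the transition state of the methylthio member. For the position along the path, the transition state is early in both members. At the end of the step, the reaction energy in electronic energy between the separate, relaxed molecules of the two sides at ωB97M-V/def2-TZVP//B3LYP-D3(BJ)/def2-SVP in the gas phase for the methylthio member, -47.6 kcal/mol, is lower than that for the methoxy member, -45.3 kcal/mol.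

The charges on the two alkene carbons remain. At C1, the carbon with the varied group, the charge on C1 at the transition state of the methylthio member, -0.11 e, is more negative than that at the transition state of the methoxy member, 0.18 e. At C5, the charge on C5 at the transition state of the methoxy member, -0.35 e, is more negative than that at the transition state of the methylthio member, -0.30 e. Does the charge on C5 go along with the barrier in this pair? In this pair the lower barrier in electronic energy above the separated molecules at ωB97M-V/def2-TZVP//B3LYP-D3(BJ)/def2-SVP in the gas phase goes with the less negative charge on C5 at the transition state.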